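In `Clc1ccccc1/[CH:8]=[CH:3]\[O:7][CH2:5][CH:6]=[CH2:2]>>Clc1ccccc1[C@H:8]([CH2:2][CH:6]=[CH2:5])[CH:3]=[O:7]`, the bond to make is C8-C2 and the bond to break is O7-C5. As drawn, from left to right, this step is a Claisen-type [3,3]-sigmatropic rearrangement of an allyl vinyl or allyl aryl ether, sulfide or amine. The starting material is an ether with two carbon arms on O7. One arm is the vinyl arm: O7 sits on C3, and C3 carries one hydrogen and a double bond to C8. C8 carries one hydrogen and a benzene ring, with chlorine on the ring carbon next to the point of attachment. The drawing puts that ring and O7 cis across the C8-C3 double bond. The other arm is an allyl arm: O7 sits on the methylene carbon C5, C5 is joined to C6, and C6 carries one hydrogen and a double bond to the methylene end C2. In the same step, C3-O7 and C5-C6 each rise to a double bond, while C8-C3 and C6-C2 each drop to a single bond. At the saddle point the reacting atoms form a ring of six atoms, in a chair shape. The product is an aldehyde with C3 as its carbonyl carbon. C8 is now a stereocentre bearing hydrogen, the chlorinated ring, C3 and C2, and C5 is the new methylene end of the allyl arm. In this class one molecule passes through the saddle point; level, geometries and harmonic frequencies: B3LYP-D3(BJ)/def2-SVP, gas phase; both barriers count from the reactant at its lowest located minimum. Vibrations keep half a quantum each even at absolute zero: the zero-point energy; its change on the way to the saddle point goes into the barrier. For this step the calculation gives 23.8 kcal/mol in electronic energy and 22.5 kcal/mol with zero-point energy: its correction is -1.3 kcal/mol. In the 2,211 steps counted for this class the median correction is -1.4 kcal/mol, four in five from -1.8 kcal/mol to -0.9 kcal/mol; this step's correction lies inside that range. With only the electronic barrier of a further step in hand: take off 1.4 kcal/mol, keep 0.5 kcal/mol as margin; at least four of five counted steps lay inside. The rule's answer for this step is 22.4 kcal/mol, the calculated barrier 22.5 kcal/mol; they part by 0.1 kcal/mol: inside the margin.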